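Take the two molecules one at a time. In `C/[N+:3]([CH2-:9])=[CH:4]\C` the nitrogen N3 carries a methyl group and is bonded to two further carbons. C9 is a methylene end with a formal negative charge. C4 is doubly bonded to the positively charged N3 and carries one methyl group and one hydrogen. In `CO[C:7]#[C:5]C` a triple bond joins C5 and C7. C7 bears the methoxy group through its oxygen, and C5 bears a methyl group. Each molecule offers two unlike carbon ends.

Two ends can meet two ends in two ways. On the methoxy-bearing carbon at unsubstituted carbon path, drawn as `C/[N+:3]([CH2-:9])=[CH:4]\C.CO[C:7]#[C:5]C>>CO[C:7]1=[C:5](C)[C@H:4](C)[N:3](C)[CH2:9]1`, C4-C5 forms and C9-C7 forms. The methoxy-bearing C7 ends up bonded to the methylene carbon C9. On the methoxy-bearing carbon at substituted carbon path, drawn as `C/[N+:3]([CH2-:9])=[CH:4]\C.CO[C:7]#[C:5]C>>CO[C:7]1=[C:5](C)[CH2:9][N:3](C)[C@H:4]1C`, C4-C7 forms and C9-C5 forms. Here C7 ends up bonded to C4, the carbon with the methyl group. Each product is a ring of five atoms that holds N3. In both drawn products a double bond joins C5 and C7, and single bonds join N3 to C4 and C9.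

What should the structures alone lead one to expect? The forecaster reasoned that the methoxy group would polarise the triple bond. It reasoned that C5 would be the nucleophilic carbon and that C7 would accept electron density. The forecaster judged that C9 would be the nucleophilic end of the other molecule and that C4 would be the electrophilic end. Each nucleophilic end should seek an electrophilic partner, and C5 should pair with C4 while C7 should pair with C9. The opposite pairing would set nucleophilic carbon against nucleophilic carbon. The forecaster expected that the methoxy-bearing carbon at unsubstituted carbon path would have the lower barrier.

Barriers are counted from the separated molecules; unless something else is named they are given in electronic energy, in the gas phase, at ωB97M-V/def2-TZVP//B3LYP-D3(BJ)/def2-SVP. Now the barriers. The blind forecast that the methoxy-bearing carbon at unsubstituted carbon path would have the lower barrier does not hold: the barrier in electronic energy above the separated molecules at ωB97M-V/def2-TZVP//B3LYP-D3(BJ)/def2-SVP in the gas phase on the methoxy-bearing carbon at unsubstituted carbon path, -0.4 kcal/mol, and that on the methoxy-bearing carbon at substituted carbon path, -0.6 kcal/mol, are about the same.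

What do the two saddle points look like? Each has the reacting atoms in a ring of five. C9-C7 at the transition state of the methoxy-bearing carbon at unsubstituted carbon path, 2.50 Å, is shorter than C4-C5, 2.80 Å. The other pair of new bonds comes next: C9-C5 at the transition state of the methoxy-bearing carbon at substituted carbon path, 2.74 Å, is longer than C4-C7, 2.51 Å.

The two barriers can now be set side by side. The barrier in electronic energy above the separated molecules at ωB97M-V/def2-TZVP//B3LYP-D3(BJ)/def2-SVP in the gas phase of the methoxy-bearing carbon at substituted carbon path and that of the methoxy-bearing carbon at unsubstituted carbon path lie 0.2 kcal/mol apart, which counts as about the same. The methoxy-bearing carbon at substituted carbon path and the methoxy-bearing carbon at unsubstituted carbon path lie too close to name a winner.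

The two ring products can be weighed in the same way. The reaction energy in electronic energy between the separate, relaxed molecules of the two sides at ωB97M-V/def2-TZVP//B3LYP-D3(BJ)/def2-SVP in the gas phase on the methoxy-bearing carbon at unsubstituted carbon path, -98.9 kcal/mol, and that on the methoxy-bearing carbon at substituted carbon path, -98.5 kcal/mol, are about the same.

How far along the path do the saddle points stand, and where does the charge sit? By bond order is meant the Wiberg bond order in the IAO basis, by charge the IAO charge, at B3LYP-D3(BJ)/def2-SVP. The transition state is early in both paths. At the saddle point of the methoxy-bearing carbon at unsubstituted carbon path, the calculation has a charge of -0.18 e on C5 at the transition state of the methoxy-bearing carbon at unsubstituted carbon path, beside a charge of 0.09 e on C7. The methoxy-bearing carbon at substituted carbon path shows a charge of -0.16 e on C5 at the transition state of the methoxy-bearing carbon at substituted carbon path, beside a charge of 0.08 e on C7. For the two carbon ends of the other molecule, the two paths are about the same in the charge on C4 and the charge on C9, all at the transition state.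

One further pair of barriers remains, from the method that supplied the geometries. The barrier in electronic energy above the separated molecules at B3LYP-D3(BJ)/def2-SVP in the gas phase on the methoxy-bearing carbon at unsubstituted carbon path, -2.1 kcal/mol, and that on the methoxy-bearing carbon at substituted carbon path, -2.5 kcal/mol, are about the same.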